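The forecaster thought of charge on seeing the two structures. The reaction as drawn: `C1CCN([C@H]2[C@H](CCCC2)[N:1](Cc2cc(c(Cl)cc2)Cl)C)C1.Fc1ccc([CH2:5][Br:8])cc1>>C[N@+:1](Cc1ccc(Cl)c(Cl)c1)([C@H]1CCCC[C@H]1N1CCCC1)[CH2:5]c1ccc(F)cc1.[Br-:8]`.

What happens here is a substitution of halide by a tertiary amine. N1 carries a methyl group, a dichlorobenzyl group and a carbon of the cyclohexane ring. C5 is the benzylic carbon of the fluorobenzyl bromide, and Br8 sits on it. N1-C5 forms and C5-Br8 breaks.

What would somebody with only these structures have to weigh? The forecaster reasoned that two neutral partners should give an ammonium cation and a bromide anion, and that this separation of charge should have to be paid for. The forecaster judged that the benzylic position and a good bromide leaving group should moderate that cost. The forecaster argued that making a quaternary centre at N1 should add to it. The forecaster concluded that one figure for the barrier should cover these terms.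

And what of the geometry? The forecaster expected C5-Br8 to be stretched at the transition state, because substantial ionisation should be needed. The forecaster expected N1-C5 to be longer there than in the product, because the groups on N1 and the benzylic centre should keep the nitrogen at a distance.

What stands behind the numbers that can test these expectations? The structures and energies rest on a neural network potential named OrbMol v2. Gas-phase free energy (Grimme's treatment of low modes, at 298 K and 1 atm) is meant, measured from the partners' complex, unless said otherwise.

How high is the step? The calculation puts it at a 33.7 kcal/mol barrier. The blind guess of 21.0 kcal/mol for the barrier turned out 12.7 kcal/mol too low. The barrier belongs to a single starting conformer.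

How much of each changing bond is present at the saddle point? That question needs a definition. Charges and Wiberg bond orders are those of GFN2-xTB. The computed structure has N1-C5 with a bond order of 0.33 in the transition structure and C5-Br8 with a bond order of 0.45.

How long is the bond that breaks? The reactant side has C5-Br8 at 1.96 Å at the start of the path, and the saddle point has a C5-Br8 distance of 2.59 Å in the transition structure. The guess of 2.55 Å for C5-Br8 ended up 0.04 Å too short.

And how long is the bond that forms? The product side has N1-C5 of length 1.54 Å at the product end of the path, and the saddle point has N1-C5 of length 2.04 Å in the transition state. The guess of 2.10 Å for N1-C5 ended up 0.06 Å too long. The potential was built to copy ωB97M-V with def2-TZVPD.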